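The reactant `C[C:4]1=[CH:1][O:3][NH:6][CH:5]=C1` is a six-membered ring in which O3 and N6 are directly bonded. O3 is attached to C1, and N6, which carries a hydrogen, is attached to C5. C4 bears the methyl group, is drawn with a double bond to C1, and is linked through one further ring carbon to C5. In the product `C[C:4]1(/[CH:1]=[O+:3]\[NH-:6])C=[CH:5]1` the six-membered ring is gone. C4 is now a quaternary carbon in a three-membered ring that also contains C5, and it still holds the methyl group. The chain of C1, O3 and N6 hangs from C4 as a side arm, drawn with a formal positive charge on O3 and a formal negative charge on N6.

Reading the two drawings against each other gives the bond changes. C4-C5 forms, and this closes the three-membered ring. N6-C5 breaks, and this releases the nitrogen end of the chain. C4-C1 drops to a single bond, and C1-O3 rises to a double bond. The O3 to N6 link is drawn single on both sides of the arrow. At the saddle point the reacting atoms form a ring of five atoms.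

The saddle point and the minima on both sides of it were optimised at B3LYP-D3(BJ)/def2-SVP in the gas phase; every other level enters as a single point on those structures. Two questions are then open. How high is the barrier for a step that trades a neutral six-membered ring for a three-membered ring with a charge-separated side arm? And by how much does that number move when the level is changed while the structures are kept?

A convention is needed before any energy is quoted: unless something else is named, an energy here is an electronic energy at B3LYP-D3(BJ)/def2-SVP in the gas phase, and a barrier is counted from the minimum at the reactant end of the path.

The shifts are taken one level after another, starting from the geometry's own. As to the dispersion correction, at B3LYP-D3(BJ)/def2-SVP, in electronic energy, the D3(BJ) dispersion term moves the barrier, counted from the minimum at the reactant end of the path, by 0.2 kcal/mol, which counts as about the same. For the next level in the series, set against B3LYP-D3(BJ)/def2-SVP, M06-2X/def2-TZVP//B3LYP-D3(BJ)/def2-SVP raises the barrier, counted from the minimum at the reactant end of the path, by 1.7 kcal/mol, both in electronic energy in the gas phase. For the remaining one, set against B3LYP-D3(BJ)/def2-SVP, ωB97M-V/def2-TZVP//B3LYP-D3(BJ)/def2-SVP raises the barrier, counted from the minimum at the reactant end of the path, by 2.5 kcal/mol, both in electronic energy in the gas phase.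

What these shifts describe is one saddle point of one rearrangement, and the statement goes no further than that. With the shifts in hand, the absolute values can be set side by side: the barrier in electronic energy above the minimum at the reactant end of the path in the gas phase, always with the saddle point and the minima on both sides as optimised at B3LYP-D3(BJ)/def2-SVP, comes to 97.5 kcal/mol at B3LYP-D3(BJ)/def2-SVP, 97.3 kcal/mol at B3LYP/def2-SVP, 99.2 kcal/mol at M06-2X/def2-TZVP and 100.0 kcal/mol at ωB97M-V/def2-TZVP.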